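`N[C:5]1=[C:1](N)[CH:9]([C:4](=O)O)[C-:2]=[NH+:8]1`

Notes to self on the migration of the carboxylic acid group. The bonds in play: C4-C2 forms and C4-C9 breaks. Those are the two that differ between the drawn structures as made or lost bonds, and everything below hangs on them.

Starting structure with labels: `N[C:5]1=[C:1](N)[CH:9]([C:4](=O)O)[C-:2]=[NH+:8]1`. It is a five-membered ring. C9 is the ring carbon that carries one hydrogen and the acid carbon C4. Its ring neighbours are C1, which bears an amino group, and C2, which is drawn with a formal negative charge and has no substituent outside the ring. C2 is doubly bonded to N8, which carries a hydrogen and the formal positive charge. N8 is joined to C5, the other carbon with an amino group, and C5 closes the ring back to C1.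

Product with labels: `N[c:5]1[c:1](N)[cH:9][c:2]([C:4](=O)O)[nH:8]1`. The ring atoms are the same five, the formal charges are gone, and the acid group now stands on C2, while C9 keeps its hydrogen. C2 and C9 are direct neighbours, so C4 moves from one ring atom to the one beside it. While C4 is attached to both, C4, C9 and C2 make up a ring of three atoms.

Questions I want answered while walking along the path. Where do C4-C2 and C4-C9 stand at the reactant end of the stretch where the bonds change? Is one of the two changes done while the other is still waiting, or do they go jointly? How high is the top of the path? And where do the two distances end up at the product end?

Conventions before anything numerical. For bonding, the charges are IAO charges and the bond orders are of Wiberg's kind, in the IAO basis. For energies, barriers are counted from the minimum at the reactant end of the path; unless something else is named they are given in electronic energy, in the gas phase, at B3LYP-D3(BJ)/def2-SVP.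

Start of the stretch. The thing to look at here is the acid carbon: how it is held by C9, and how distant it is from the bare carbon C2. The calculation gives that at 1% of the stretch of the path in which the bonds change the electronic energy at B3LYP-D3(BJ)/def2-SVP in the gas phase is 5.1 kcal/mol above the minimum at the reactant end of the path, with C4-C2 at 2.27 Å (bond order 0.07), C4-C9 at 1.54 Å (0.89).

Next is the question of sequence for the two bonds at C4. According to the calculation, along the path C4-C2 and C4-C9 change together.

Now the height of the path. For the top, the calculation gives a 15.4 kcal/mol barrier in electronic energy above the minimum at the reactant end of the path at B3LYP-D3(BJ)/def2-SVP in the gas phase. On the same geometries, the second method gives a 16.7 kcal/mol barrier in electronic energy above the minimum at the reactant end of the path at ωB97M-V/def2-TZVP//B3LYP-D3(BJ)/def2-SVP in the gas phase.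

Last stop is the product end. Look again at the acid carbon, this time at its contact to C2 and at what remains of its contact to C9, and note the energy alongside. The calculation gives that at 99% of the stretch of the path in which the bonds change the electronic energy at B3LYP-D3(BJ)/def2-SVP in the gas phase is -28.1 kcal/mol above the minimum at the reactant end of the path, with C4-C2 at 1.48 Å (bond order 1.02), C4-C9 at 2.27 Å (0.06).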